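A: How high is the barrier for this step on cobalt?

B: Look at the drawing first. `[CoH:3]<-1(<-[C-:1]#[O+])(<-[CH2:4]=[CH:5]1CNC(=O)N/C(=N\[H])NCCCCN)(<-[C-]#[O+])<-[P:2](c1ccccc1)(c1ccccc1)c1ccccc1>>[Co:3](<-[P:2](c1ccccc1)(c1ccccc1)c1ccccc1)(<-[C-:1]#[O+])(<-[C-]#[O+])[C@@H:5](CNC(=O)N/C(=N\[H])NCCCCN)[CH3:4]`

A: What sits on Co3?

B: The ligands on Co3 at the start include triphenylphosphine and two carbon monoxide ligands. Co3 also carries H3 and the alkene C4-C5, and C5 bears a side chain that holds a urea and a guanidine and ends in a primary amine. Arrows in the drawing mark ligand atoms that lend electrons to the metal, and neighbouring carbons with arrows are held side-on as one unit. The drawing shows an insertion of an alkene into a cobalt-hydrogen bond that gives the branched alkyl. C4-H3 forms while Co3-H3 and Co3-C4 turn into an agostic contact.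

A: Which method was used?

B: Both energies and geometries were taken from OrbMol v2 (a neural network potential); OrbMol v2 imitates ωB97M-V/def2-TZVPD, and a small network taught at that level on like steps corrected energies and geometries alike. All three points were calculated with paired spins, as a singlet. One arrangement of the ligands was computed. No other reactive group of the molecule was tested.

A: What did the forecaster have to work with?

B: The forecaster had the structures, the type of step, the method and a remark on the start, but no number. The forecaster began from an electron-rich metal holding a hydride, a phosphine, carbonyls and a side-on alkene, and it reasoned that the alkene first had to turn about its axis to bring C4 near H3. It judged that this turning cost a good part of the barrier, as it gave up the metal's best donation into the alkene, and it pictured a tight saddle point built from Co3, C5, C4 and H3. It reasoned that hydrogen moves easily, its spherical orbital bonding toward both partners at once, and that insertion into a metal-hydrogen bond tends to cost only a modest amount. It noted that C4 would receive H3 while C5 stayed on the metal, which brought the flexible side chain up against the bulky phosphine and crowded the turned geometry. It added a little further cost for the phosphine's donation, which it thought strengthened the metal-hydride bond. Against this, it expected an agostic contact from the forming methyl group to ease the nascent unsaturated alkyl, with weak support perhaps from the urea or amine groups of the side chain. It expected, in sum, a saddle point early in hydrogen transfer, with Co3-H3 only somewhat stretched and the new bond to H3 still well above a normal carbon-hydrogen bond yet already in agostic range.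

A: And what did the calculation find?

B: The scale is gas-phase electronic energy, from the first minimum. The step passes over a saddle point 9.4 kcal/mol above the start. The barrier comes from one starting conformer. For the barrier the guess stood at 13.0 kcal/mol, 3.6 kcal/mol too high. End minus start comes to -0.7 kcal/mol, and the two count as level. Zero-point energy is not part of the electronic energies, while a hydrogen moves in this step.

A: What does the top of the barrier look like?

B: At the start the alkene lies across the line from Co3 to H3, and at the saddle point it is still partly turned. At the start P2 stands beside H3 on Co3, and at the end it still stands beside H3. C4-H3 is 1.63 Å at the top of the barrier and 1.16 Å in the final form. For C4-H3 in the transition state the guess was 1.70 Å, 0.07 Å too long. Co3-H3 runs from 1.47 Å in the starting form to 1.49 Å at the top of the barrier and to 1.76 Å in the final form. On Co3-H3 at the transition state the forecaster gave 1.53 Å, which is 0.04 Å too long. Co3-C4 is 2.08 Å at the top of the barrier, against 2.06 Å in the starting form and 2.21 Å in the final form. At the top of the barrier Co3-C5 is 2.04 Å, in the final form 1.95 Å. In the starting form C5-C4 is 1.40 Å, at the top of the barrier 1.41 Å, in the final form 1.50 Å. At the top of the barrier the angle C5-Co3-H3 comes to 86°.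

A: And what holds the final form together?

B: At the end H3 and C4 are held by Co3 in an agostic contact that is not drawn. Co3-C1 goes from 1.81 Å through 1.78 Å at the top of the barrier to 1.75 Å. The drawing fixed which carbon ends on cobalt, and the calculation did not choose it.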